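How far along its path does the saddle point of this step lie, how does that go with the reaction energy, and does this step go with its class?

At the reactant end of the path, before any bond has started to change, there are two molecules: chloroketene `O=C=CCl` and the aldehyde `N#Cc1cccc(C=O)c1`. With labels on the reacting atoms, the reaction as drawn is `O=[C:8]=[CH:3]Cl.N#Cc1cccc([CH:1]=[O:9])c1>>N#Cc1cccc([C@@H:1]2[C@H:3](Cl)[C:8](=O)[O:9]2)c1`. As drawn, from left to right, this step is a [2+2] cycloaddition of a ketene with a carbonyl compound to a beta-lactone.

In the ketene, C8 is the central carbon of the cumulated chain, double-bonded to C3 on one side and to its own oxygen on the other. C3 is the end carbon of that chain, and it carries a chlorine atom and a hydrogen. In the aldehyde, C1 is the carbonyl carbon and O9 is its oxygen. C1 carries a hydrogen and is attached directly to a benzene ring, and that ring also carries a cyano group, meta to C1.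

Two bonds form between the molecules. C3-C1 forms and joins the end carbon of the ketene to the carbonyl carbon of the aldehyde. C8-O9 forms and joins the central carbon of the ketene to the carbonyl oxygen of the aldehyde. No bond breaks as drawn. C3-C8 drops to a single bond, and C1-O9 drops to a single bond. The double bond from C8 to its own oxygen is drawn unchanged on both sides and becomes the carbonyl group of the lactone. The chlorine atom remains on C3 and the cyano group remains on the benzene ring.

The product `N#Cc1cccc([C@H:1]2[O:9][C:8](=O)[C@H:3]2Cl)c1` is a beta-lactone. Its ring is four-membered, with three carbons and one oxygen. Going round that ring, C1 is bonded to C3, C3 to C8, C8 to O9, and O9 back to C1. C1 now carries its hydrogen and the cyano-substituted benzene ring, and it is bonded to the ring oxygen. C3 carries its chlorine atom and its hydrogen and stands between C1 and the carbonyl carbon C8. As drawn, C1 and C3 are both stereocentres, and the chlorine atom and the benzene ring sit on neighbouring ring carbons.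

At B3LYP-D3(BJ)/def2-SVP in the gas phase: electronic energies, counted from the complex of the two partners; a bond's progress is the share made of its change in Wiberg bond order between the path's two ends. 19.6 kcal/mol is the barrier, -26.5 kcal/mol the reaction energy. The saddle point in numbers: C3-C1 2.46 Å (bond order 0.21) and C8-O9 1.72 Å (bond order 0.48). On the mean the two forming bonds have come 34% of their way at the saddle point; the 342 steps of its class computed alike show a median of 34%, eight of ten between 29% and 41%: this step lies inside that span. Halved at the median of their reaction energies, -30.7 kcal/mol, these steps show a median of 32% at the saddle points of the more downhill half and of 36% in the other half: 4 points apart, the more downhill half the less far along, but step by step the tie is weak (a correlation of +0.33 between reaction energy and progress; under +0.50): in this class the two halves do not part clearly; this step is of the less downhill half. From class to class: of the 87 classes computed alike, the third whose median reaction energies are the most downhill (-107.9 kcal/mol to -31.5 kcal/mol) has its classes' saddle points at a median of 27%, the middle third 39%, the third at the uphill end (-9.5 kcal/mol to +39.7 kcal/mol) 51%; this step's class, at -30.7 kcal/mol, is of the middle third; for related steps textbooks know this direction, the more downhill the earlier the saddle point, as the Hammond postulate. On a next step of this step's class allow for 7 points to either side of the class's median: eight of ten or more of its steps lie within that.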